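Look at what sits on the reacting atoms in `N#CC[N:8]=[N+:1]=[N-:2].C[C:3]#[C:5]C=O>>C[c:3]1[n:2][n:1][n:8](CC#N)[c:5]1C=O`. On the azide side, N8 carries a cyanomethyl group: a methylene joined to a cyano group. N1 is the middle nitrogen of the chain, with a formal plus charge, and N2 is the bare end, with a formal minus charge and no group on it. On the other partner, the triple bond runs between C3 and C5. C3 carries a methyl group and C5 carries a formyl group, and neither carbon has a hydrogen on it. So the two ends of the triple bond differ, and so do the two ends of the azide: one nitrogen end has a group, the other has none.

The product `C[c:3]1[n:2][n:1][n:8](CC#N)[c:5]1C=O` shows how those ends pair up. N8-C5 forms and N2-C3 forms. Those are the two new bonds, and nothing breaks as drawn: every atom of both partners is still there on the right. The ring that closes has five atoms: N8, N1, N2, C3 and C5. Three nitrogens stand in a row in it, and the ring carries three groups: methyl on C3, formyl on C5 and cyanomethyl on N8. The formyl group therefore stands on the ring carbon next to N8, and the methyl group on the ring carbon next to N2. N1 and N2 carry no group. C5-C3, a triple bond on the left, is a ring bond on the right, and N1-N2 is a ring bond there as well. The cyano group and the formyl group come through as drawn.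

How high is the climb to these two new bonds?

Each number in a solvent rests on single points at the gas-phase geometries, in electronic energy at B3LYP-D3(BJ)/def2-SVP, and is set against the gas phase; the barrier is counted from the complex of the two partners; up to 0.5 kcal/mol counts as about the same. For this step the calculation finds a barrier of 21.1 kcal/mol in the gas phase. The conductor-like model lowers the barrier by 0.9 kcal/mol in acetonitrile and lowers it by 0.4 kcal/mol in toluene: the second counts as about the same as in the gas phase. SMD lowers the barrier by 1.2 kcal/mol in acetonitrile and lowers it by 0.9 kcal/mol in toluene. For each solvent the two continuum models, the conductor-like one and SMD, give barriers within 0.5 kcal/mol of each other. Charges are IAO charges. As drawn, the labelled atoms are N8, N1 and N2 of the azide and C3 and C5 of the triple bond, and at them N8-C5 and N2-C3 form, while N1-N2 and C5-C3 stay in place as ring bonds of reduced bond order. The labelled atoms bear 0.31 e less charge, whatever its sign, at the transition state than at the reactant end of the path. In every 100 of the 7,221 steps computed alike whose labelled atoms bear over 0.10 e less charge, signs aside, at the transition state, acetonitrile in the conductor-like model lowers the barrier in 31, raises it in 32 and leaves it about the same in 37: this step belongs to the 31 with the lower barrier; in SMD acetonitrile lowers this step's barrier.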